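The question is which bonds have to be made and broken in `CCOC(=O)C[C@:7](C)([CH3:2])[Se@:5](C)=[O:9]>>CCOC(=O)C[C:7](C)=[CH2:2].C[Se:5][OH:9]`, and what stands at the reacting atoms. As drawn, from left to right, this step is a selenoxide syn elimination. H2-O9 has to form, while H2-C2 and C7-Se5 have to break. The reactant is an ethyl ester. The methylene next to its carbonyl carbon is joined to C7, and C7 also carries a methyl group, the methyl carbon C2 and Se5. C2 bears H2 and two further hydrogens. Se5 carries a methyl group and O9, which is drawn double-bonded to it and has no hydrogen in the reactant. Se5 is drawn as a stereocentre; C7 is not one, and has a stereo mark only because the labels tell its methyl groups apart. H2 passes from C2 to O9, and Se5 leaves C7 with its methyl group and O9 attached. C2-C7 rises to a double bond. One product is `CCOC(=O)C[C:7](C)=[CH2:2]`, in which C2 is the methylene end of a carbon-carbon double bond. The other is `C[Se:5][OH:9]`, in which Se5 carries the methyl group and a single bond to O9, and O9 bears the former H2. A solvent model enters by single points alone, on the geometries optimised in the gas phase; barriers are told in electronic energy, at B3LYP-D3(BJ)/def2-SVP; the zero of every barrier is the reactant at its lowest located minimum. The barrier of this step is 15.6 kcal/mol in the gas phase, 18.0 kcal/mol in a conductor-like polarizable continuum model of acetonitrile; the shift with the change of medium is +2.4 kcal/mol. In the class as counted, 134 steps, the shifts centre on a median of +2.1 kcal/mol, with eight of ten inside +0.8 kcal/mol to +3.0 kcal/mol; this step is one of the counted; it lies within that span. Where a further step of this class comes in, the barrier in the conductor-like model of acetonitrile is estimated as the one in the gas phase plus 2.1 kcal/mol, plus or minus 1.3 kcal/mol, the span's greatest distance from the median; the margin is on the shift alone, not on how true the continuum model is; with 1.3 kcal/mol of margin on 2.1 kcal/mol, eight cases of ten share the sign of the shift, while its size runs from +0.8 kcal/mol to +3.0 kcal/mol. For the step at hand, 15.6 kcal/mol plus 2.1 kcal/mol gives 17.7 kcal/mol; the barrier computed in the conductor-like model of acetonitrile is 18.0 kcal/mol; the gap, 0.3 kcal/mol, lies inside the margin; with nothing added the gap would be 2.4 kcal/mol. On the same geometries the more reliable ωB97M-V/def2-TZVP gives this step a gas-phase barrier of 24.0 kcal/mol.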